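Question: which bonds have to be made and broken in `CC[N+:6](=[CH2:5])[O-:2].FC(F)(F)[C:4]#[CH:3]>>CC[N:6]1[CH2:5][C:4](C(F)(F)F)=[CH:3][O:2]1`, and what sits at the atoms that change their bonds?

As drawn, from left to right, this step is a 1,3-dipolar cycloaddition of a nitrone to an alkyne.

C5-C4 and O2-C3 are the two bonds to be made, and none is broken outright; C5-N6 drops to a single bond, and the triple bond C4-C3 becomes a double bond. The partner on the left is a nitrone: N6 carries an ethyl group and a formal positive charge, and it is double-bonded to the methylene carbon C5 and single-bonded to O2, which carries a formal negative charge. The other partner is a terminal alkyne, with one hydrogen on C3 and the trifluoromethyl group on C4. As drawn, C5 bonds to the alkyne carbon that bears the trifluoromethyl group, and O2 bonds to the alkyne carbon that bears the hydrogen. The product is one neutral five-membered ring, running N6, C5, C4, C3, O2, with O2 also bonded to N6. Neither N6 nor O2 bears a formal charge there, and C5 is the ring's methylene carbon, between N6 and C4.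

By reaction energy is meant the difference between the separate, relaxed molecules of the two sides; electronic energies in the gas phase are used throughout; only the level of the energy changes: the geometries are those of B3LYP-D3(BJ)/def2-SVP. At M06-2X/def2-TZVP this step's reaction energy is -56.3 kcal/mol; at ωB97M-V/def2-TZVP it is -57.9 kcal/mol; that is a shift of -1.6 kcal/mol. For this class (416 counted steps), the shift has its median at -2.8 kcal/mol; -3.7 kcal/mol to -1.9 kcal/mol holds eight of ten; this step, one of those counted, lies over that span. On a further step of the class, the class's rule gives its reaction energy at ωB97M-V/def2-TZVP as the one at M06-2X/def2-TZVP less 2.8 kcal/mol, with a margin of 0.9 kcal/mol (how far the span above reaches from its median); it is the shift's spread that the margin measures: how near either level comes to the true value is another matter. On this step: -56.3 kcal/mol less 2.8 kcal/mol gives -59.1 kcal/mol; at ωB97M-V/def2-TZVP the calculation gives -57.9 kcal/mol; 1.2 kcal/mol apart, outside the margin.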